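`C[Si](C)(C)Oc1cccc[n:5]1.[CH2:6]1[O:7][O:1]1`

N5-O7 on one side, O7-O1 and O7-C6 on the other: these are the bonds to be made and broken in `C[Si](C)(C)Oc1cccc[n:5]1.[CH2:6]1[O:7][O:1]1>>C[Si](C)(C)Oc1cccc[n+:5]1[O-:7].[CH2:6]=[O:1]`. The step drawn here, read from left to right, is an oxidation of a pyridine at nitrogen to its N-oxide by a dioxirane. One reactant, `C[Si](C)(C)Oc1cccc[n:5]1`, is a pyridine, a six-membered ring with one nitrogen, and it carries a trimethylsilyloxy group on a ring carbon. The other reactant, `[CH2:6]1[O:7][O:1]1`, is the dioxirane, a three-membered ring of one carbon and two oxygens, and its carbon bears two hydrogens. N5 is the ring nitrogen; as drawn it has two ring carbons as neighbours and no substituent, and one of those neighbours is the carbon that bears the trimethylsilyloxy group. C6 is the dioxirane carbon, bonded to both O7 and O1, and O7-O1 is the third side of that ring. On the product side N5-O7 is a new bond: O7 passes from the three-membered ring to N5, and O7-O1 and O7-C6 are lost. In the N-oxide `C[Si](C)(C)Oc1cccc[n+:5]1[O-:7]`, N5 carries a formal positive charge and O7 a formal negative charge. The other product, `[CH2:6]=[O:1]`, is formaldehyde, in which O1-C6 rises to a double bond. Reaction energies are differences between the separate, relaxed molecules of the two sides; the energies are electronic, in the gas phase; one set of geometries, optimised at B3LYP-D3(BJ)/def2-SVP, serves both levels. From B3LYP/def2-SVP to B3LYP-D3(BJ)/def2-SVP this step's reaction energy goes from -31.0 kcal/mol to -32.4 kcal/mol; that is a shift of -1.4 kcal/mol. In this class, with 36 steps counted, the median shift is -0.7 kcal/mol and eight of ten fall between -1.3 kcal/mol and -0.3 kcal/mol; not among those counted, this step lies under that span. As to a further step of the class, take 0.7 kcal/mol off its reaction energy at B3LYP/def2-SVP to estimate the one at B3LYP-D3(BJ)/def2-SVP, allowing 0.6 kcal/mol (how far that span reaches from its median); that margin is on the change of level alone; 0.6 kcal/mol of margin on a median of 0.7 kcal/mol is more than half: what carries to a further step is the direction of the shift more than its size. This step by the rule: -31.0 kcal/mol less 0.7 kcal/mol comes to -31.7 kcal/mol, against -32.4 kcal/mol at B3LYP-D3(BJ)/def2-SVP; the difference, 0.7 kcal/mol, is outside the margin; without the median shift the two values lie 1.4 kcal/mol apart. With the geometries unchanged, a better level, ωB97M-V/def2-TZVP, gives this step a reaction energy of -25.2 kcal/mol.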